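A: Take the drawing: `c1c(C(C)C)ccc(-c2c(C#N)c([nH]c(n2)S[CH2:2][C@@H:1]2[O:4][CH2:5][CH2:7][CH2:6][CH2:3]2)=O)c1`. Start at the isopropyl group.
B: It sits on a benzene ring, and the opposite carbon of that ring bonds to a pyrimidinone ring.
A: OrbMol v2 (a neural network potential) yielded both geometries and energies.
B: That pyrimidinone carries a nitrile, a ring carbonyl and a ring nitrogen with its hydrogen. Between its ring nitrogens stands a carbon bearing sulfur.
A: The sulfur bonds to the methylene C2, and C2 bonds to the stereocentre C1.
B: C1 belongs to the saturated ring C1-C3-C6-C7-C5-O4, and O4 bonds back to C1.
A: No bond forms or breaks: this is a tetrahydropyran ring leaving its chair.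
B: The ring atoms C3, C6, C7 and C5 carry hydrogens alone, and the whole aromatic arm hangs from C1 through C2, beside the ring oxygen O4.
A: Where does C2 stand in the starting chair, axial or equatorial?
B: The chair is the one in which C2 on C1 is axial. The path starts from this chair, which need not be the lower one.
A: Which shapes bound the path?
B: The two minima are a chair and a twist-boat.
A: How deep does the ring pucker along the way?
B: The ring's puckering amplitude is 0.55 Å in the chair, 0.57 Å at the saddle point and 0.77 Å in the twist-boat.
A: The potential mimics ωB97M-V in def2-TZVPD.
B: How much energy does the path ask of the ring?
A: Gas-phase electronic energy is meant, measured from the starting minimum, unless said otherwise. The ring crosses a 7.2 kcal/mol barrier in electronic energy and a barrier of 7.1 kcal/mol in free energy at 298 K, low modes after Grimme.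
B: One starting conformer lies behind the barrier.
A: The twist-boat faces a barrier of 4.8 kcal/mol in electronic energy for the way back. The end lies 2.4 kcal/mol above the start in electronic energy. In free energy at 298 K the end lies at 2.3 kcal/mol against the start.
B: Other ways out of this chair, and the other chair, were not computed.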